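Which bonds have to be made and broken in `C1CC([N+:4](=[CH2:7])[CH-:8]/[CH:2]=[CH:10]\[CH3:5])C1>>C1CC([N:4]([CH3:7])/[CH:8]=[CH:2]\[CH:10]=[CH2:5])C1`?

H5-C7 is the bond to be made and H5-C5 is the bond to be broken: one hydrogen, H5, changes carbon.

As drawn, from left to right, this step is a [1,6] shift of hydrogen from a methyl group, cis to the dipole on the far carbon of the vinyl group, to the methylene end of a vinyl azomethine ylide, giving an N-methyl-1-aminodiene.

Let us take the left side of the drawing atom by atom. The reactant is an azomethine ylide with a cyclobutyl group on its nitrogen, N4. The drawing puts a formal positive charge on N4 and a formal negative charge on C8. C7 is a methylene carbon with two hydrogens, joined to N4 by a double bond. The vinyl group on C8 is made up of C2 and C10, and the methyl group on C10 is C5, with three hydrogens, H5 among them.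

Now the right side. The product is an aminodiene, and its drawing carries no formal charges. C7 is now a methyl carbon with three hydrogens, the former H5 among them, and C5 is a methylene end with two hydrogens. N4-C7 drops to a single bond, and C10-C2 drops to a single bond as well. C5-C10 rises to a double bond, and C2-C8 rises to a double bond, which is drawn cis. The diene runs C8, C2, C10, C5, with N4 on C8.

In this class one molecule becomes another; both reaction energies are differences between the reactant and the product, each at its lowest located minimum, product side less reactant side; a single level serves throughout, B3LYP-D3(BJ)/def2-SVP in the gas phase, for geometries and harmonic frequencies too; each species counts as an ideal gas at 1 atm, 298.15 K; what is called the entropy term is minus the temperature times the change of entropy: plus where entropy is lost, minus where it is gained.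

This step's reaction energy is -22.6 kcal/mol in electronic energy and -21.6 kcal/mol in free energy: a correction of +1.0 kcal/mol.

This correction is made of +1.1 kcal/mol in zero-point energy and thermal enthalpy and -0.1 kcal/mol in the entropy term.

Across all classes, over 17,607 computed steps in which one molecule becomes another (none larger than 26 non-hydrogen atoms), the median of the corrections is +0.1 kcal/mol and four in five fall between -1.6 kcal/mol and +3.1 kcal/mol; without a class to go by, the rule by the count of molecules gives the estimate: the electronic reaction energy itself, with a margin of 3.0 kcal/mol.

For the 127 steps counted in this class alone the correction has a median of +1.4 kcal/mol and spans +0.3 kcal/mol to +2.5 kcal/mol in four cases of five; the step told here stands inside that range.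

With the class known, add 1.4 kcal/mol to a further step's electronic reaction energy to get the one in free energy, with a margin of 1.1 kcal/mol, and at least four in five of the counted corrections lie that near the median; a margin here is on the correction alone, not on the reaction energy's own accuracy; this class's margin exceeds half of its median correction (1.1 kcal/mol against 1.4 kcal/mol): four in five counted steps are corrected the same way, by anything from +0.3 kcal/mol to +2.5 kcal/mol, so the class's rule gives the sign rather than the amount.

Worked on this step, the rule by the count of molecules keeps -22.6 kcal/mol; the calculation has -21.6 kcal/mol; the two lie 1.0 kcal/mol apart, inside the count's margin of 3.0 kcal/mol.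

The class's rule on this step: -22.6 kcal/mol plus 1.4 kcal/mol gives -21.2 kcal/mol, which lies 0.4 kcal/mol from the computed -21.6 kcal/mol, inside the class's margin of 1.1 kcal/mol; of the two the class's rule lands nearer.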